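This discussion concerns a single step and sets one blind forecast beside one set of calculations. The forecaster saw the structures, the bonds that change, the level, the medium and what was asked, and it saw no number of the calculation. The step as drawn is `F[C:1](=[CH2:8])[CH2:6][CH2:3][C:7](c1ccccc1)=[CH2:5]>>F[C:1]([CH2:8][CH2:5][C:7](c1ccccc1)=[CH2:3])=[CH2:6]`.

As drawn, from left to right, this step is a Cope rearrangement.

The molecules on the two sides of this step are the same, though atoms have changed places: the step is degenerate.

The structures can be read directly. On the left, C1 bears the fluorine and is doubly bonded to the methylene end C8. C7 bears the phenyl group and is doubly bonded to the methylene end C5. The methylene carbons C6 and C3 are joined to each other and link C1 to C7. Going to the right, C8-C5 forms, C6-C3 breaks, C1-C6 rises to a double bond, C3-C7 rises to a double bond, C8-C1 drops to a single bond and C7-C5 drops to a single bond.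

The forecaster reasoned that C1 and C7 would acquire radical-like character at the transition state. It expected the phenyl group to delocalize that character effectively, and it expected fluorine to give a smaller stabilization of the same kind. The barrier should then lie below that of an unsubstituted diene. The forecaster also expected both groups to favour a tighter transition state, with the breaking and forming bonds shorter than in the parent system. The forecaster inferred nearly identical lengths for the two bonds from the degenerate step, since each would join the fluoro half to the phenyl half. The forecaster concluded that the transition state should lie midway along the path.

The calculation can now be taken item by item, beginning with the geometry. At the transition state the reacting atoms form a ring of six atoms, a chair, which places them roughly as in the chair form of cyclohexane.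

How long are the two bonds in question? The product carries a C8-C5 distance of 1.54 Å at the product end of the path, and the saddle point of the calculation has a C8-C5 distance of 1.77 Å at the transition state.

The forecast of 1.83 Å for C8-C5 was 0.06 Å too long, which counts as a hit.

The reactant carries a C6-C3 distance of 1.54 Å at the reactant end of the path, and the saddle point has a C6-C3 distance of 1.79 Å at the transition state.

The forecast of 1.83 Å for C6-C3 was 0.04 Å too long, which counts as a hit.

C8-C5 at the transition state, 1.77 Å, and C6-C3, 1.79 Å, are about the same.

How far has each bond come in electronic terms? Here bond orders are Wiberg bond orders in the IAO basis and charges are IAO charges, at B3LYP-D3(BJ)/def2-SVP. The computed structure has a bond order of 0.70 for C8-C5 at the transition state and a bond order of 0.67 for C6-C3. The neighbouring bonds of the ring show a bond order of 1.28 for C1-C6 and a bond order of 1.27 for C3-C7. Beside them stand a bond order of 1.26 for C8-C1 and a bond order of 1.25 for C7-C5. C8-C5 has made 71% of its change in bond order, while C6-C3 has made 31% of its change in bond order. The two forming and breaking bonds have made 51% of their change in bond order on average.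

The blind forecast that the transition state would be central holds: the transition state is central.

The path runs in one stage, and along the path C6-C3 lags behind C8-C5. The same structure has a synchronicity of 0.62 at the transition state.

The charges on the atoms of the new bond can be followed along the path. The path opens with C8 with a charge of -0.36 e at the reactant end of the path and comes to C8 with a charge of -0.27 e at the transition state. At the other end of that bond the pair is C5 with a charge of -0.30 e at the reactant end of the path and C5 with a charge of -0.23 e at the transition state. One of the two remaining atoms shows C6 with a charge of -0.26 e at the reactant end of the path and C6 with a charge of -0.28 e at the transition state. Its partner shows C3 with a charge of -0.23 e at the reactant end of the path and C3 with a charge of -0.24 e at the transition state.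

The energy of the step remains, and here energies are given in free energy (low modes after Grimme, 1 M) at ωB97M-V/def2-TZVP//B3LYP-D3(BJ)/def2-SVP in the gas phase and a barrier is counted from the reactant at its lowest located minimum, unless something else is named. The two sides of the step are separated by a reaction energy of 0.0 kcal/mol in free energy (low modes after Grimme, 1 M) between the reactant and the product, each at its lowest located minimum at ωB97M-V/def2-TZVP//B3LYP-D3(BJ)/def2-SVP in the gas phase.

How does a continuum medium act on the barrier? At B3LYP-D3(BJ)/def2-SVP, in electronic energy, a conductor-like polarizable continuum model of toluene in place of the gas phase moves the barrier, counted from the reactant at its lowest located minimum, by 0.2 kcal/mol: the two values count as about the same. At B3LYP-D3(BJ)/def2-SVP, in electronic energy, the SMD (solvation model based on density) continuum model of toluene in place of the gas phase lowers the barrier, counted from the reactant at its lowest located minimum, by 1.5 kcal/mol. At B3LYP-D3(BJ)/def2-SVP, in electronic energy, a conductor-like polarizable continuum model of acetonitrile in place of the gas phase moves the barrier, counted from the reactant at its lowest located minimum, by 0.4 kcal/mol: the two values count as about the same. At B3LYP-D3(BJ)/def2-SVP, in electronic energy, the SMD (solvation model based on density) continuum model of acetonitrile in place of the gas phase lowers the barrier, counted from the reactant at its lowest located minimum, by 1.8 kcal/mol.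

How high is the barrier itself? Level after level on the same structures (the saddle point and the minima on both sides, from B3LYP-D3(BJ)/def2-SVP), the barrier in free energy (low modes after Grimme, 1 M) above the reactant at its lowest located minimum in the gas phase reads 31.4 kcal/mol at B3LYP-D3(BJ)/def2-SVP, 32.9 kcal/mol at B3LYP-D3(BJ)/def2-TZVP, 35.3 kcal/mol at M06-2X/6-311+G(d,p), 29.3 kcal/mol at PBE0-D3(BJ)/def2-SVP and 38.5 kcal/mol at ωB97M-V/def2-TZVP.

The blind forecast of 30.0 kcal/mol for the barrier in free energy (low modes after Grimme, 1 M) above the reactant at its lowest located minimum at ωB97M-V/def2-TZVP//B3LYP-D3(BJ)/def2-SVP in the gas phase was 8.5 kcal/mol too low.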